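In `C[CH:7]=[O:4].CC1C[CH:2](C)[C:1]1=O>>CC1C[CH:2](C)[CH:7](C)[O:4][C:1]1=O`, C7-C2 and C1-O4 have to form and C2-C1 has to break. A class here gathers steps in which the same bonds change; in this step a carbon-carbon bond forms, a carbon-oxygen bond forms, a carbon-carbon bond breaks and a carbon-oxygen double bond becomes a single bond; its fellow members are steps that start from two molecules, from a public data set, recomputed here. In the steps of one class the same bonds change and the same ones share an atom; the members have at most 10 non-hydrogen atoms.

The aldehyde is acetaldehyde, `C[CH:7]=[O:4]`. Its carbonyl carbon C7 bears a methyl group and a hydrogen, and its carbonyl oxygen is O4. The ketone, `CC1C[CH:2](C)[C:1]1=O`, is a cyclobutanone. Its four-membered ring consists of the carbonyl carbon C1, the neighbouring carbon C2, a methylene carbon and a fourth carbon that closes the ring back to C1. C2 bears a methyl group and a hydrogen, and the fourth ring carbon bears the same two substituents, which places a methyl-bearing carbon on each side of the carbonyl group. C1 bears the ketone oxygen, which carries no label. The ring bond C2-C1 joins the carbonyl carbon to one of these two methyl-bearing carbons. Of the four labelled atoms, two come from each molecule: C7 and O4 from the aldehyde, C1 and C2 from the ketone. The aldehyde's C7-O4 drops to a single bond. The product, `CC1C[CH:2](C)[CH:7](C)[O:4][C:1]1=O`, is a six-membered lactone, with C7 and O4 as new ring members between C2 and C1. O4 is the ring oxygen of the ester group, bonded to C7 and C1, and C1 is now the carbonyl carbon of that ester group. C7, now a ring carbon, is bonded to C2 and O4 beside its methyl group and hydrogen, and C2 is bonded to C7 in place of C1.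

Geometries from B3LYP-D3(BJ)/def2-SVP; on them electronic energies in the gas phase, barriers from the separated molecules. This step's barrier reads 46.2 kcal/mol at B3LYP-D3(BJ)/def2-SVP and 50.7 kcal/mol at ωB97M-V/def2-TZVP, a move by +4.5 kcal/mol. The 73 steps of its class computed alike show +3.8 kcal/mol in the median for that change, eight of ten between +2.1 kcal/mol and +5.8 kcal/mol: this step lies inside that span. Take the barrier at B3LYP-D3(BJ)/def2-SVP of a next step computed alike and add the median of its class; the barrier at ωB97M-V/def2-TZVP should lie within 2.0 kcal/mol of that: it held in eight of ten or more of these steps. Taken as it is, this step's barrier at B3LYP-D3(BJ)/def2-SVP misses the one at ωB97M-V/def2-TZVP by 4.5 kcal/mol; with the median added it reads 50.0 kcal/mol and misses by 0.7 kcal/mol: within the allowance. This step is itself among the 73 steps counted.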